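The bonds to be made and broken can be read from the reaction as drawn: `O(c1ccc(c(c1)C(=O)/[CH:5]=[CH:6]/c1sccc1)OC)C.C1[CH:3]=[CH:2][CH:9]=[CH:7]1.c1ccccc1Nc1c(Nc2ccccc2)c(c1=O)=O>>C1[C@H:7]2[CH:9]=[CH:2][C@@H:3]1[C@@H:6](c1sccc1)[C@@H:5]2C(c1c(ccc(c1)OC)OC)=O.N(c1ccccc1)c1c(c(=O)c1=O)Nc1ccccc1`. C6-C3 forms and C5-C7 forms, and no bond is drawn as breaking. C5-C6 turns into a single bond. C3-C2 and C9-C7 each drop to a single bond, and C2-C9 becomes double.

The drawing shows a Diels-Alder reaction of an unsaturated carbonyl compound with a squaramide beside it.

Which groups sit on the reacting atoms? C5 carries the carbonyl group, whose carbon is also joined to a benzene ring with two methoxy groups. C6 carries a thiophene ring. In the cyclopentadiene, C3 and C7 are both bonded to the methylene carbon, while C2 and C9 have only ring carbons as neighbours. The diphenylsquaramide is drawn the same on both sides of the arrow, and neither new bond involves it.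

What does the product look like around those atoms? C3 is bonded to C6, and C7 to C5. The methylene carbon bridges C3 and C7, and C2 and C9 share a double bond. OrbMol v2 (a neural network potential) produced both energies and geometries. The potential was trained to match ωB97M-V with def2-TZVPD. A small network taught on similar steps at the potential's target DFT level corrected both geometries and energies.

Do C6-C3 and C5-C7 have the same length at the transition state? C5-C7 in the transition structure, 2.46 Å, is longer than C6-C3, 2.01 Å. For comparison, the calculation yields a C6-C3 separation of 1.57 Å at the path's end and a C5-C7 distance of 1.58 Å at the end of the path.

How do the bond orders compare at the transition state? Bond orders are Wiberg's, from GFN2-xTB. The new bonds show C6-C3 with a bond order of 0.42 at the saddle and C5-C7 with a bond order of 0.20. The former double bond of the substrate has C5-C6 with a bond order of 1.35. Within the cyclopentadiene carbons, the computed structure shows C3-C2 with a bond order of 1.39, C2-C9 with a bond order of 1.40 and C9-C7 with a bond order of 1.51.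

How high is the saddle point? Energies are gas-phase electronic energy, counted from the starting minimum; at the start of the path the molecules lie together as a single complex. The calculation yields a barrier of 19.2 kcal/mol. A single conformer and arrangement of the partners was followed, and a lower one is not ruled out.

And where does the step come out? Its balance is a -15.9 kcal/mol reaction energy, from one end of the path to the other, with the products together as one complex. The drawing leaves out a hydrogen bond from a hydrogen on nitrogen of the diphenylsquaramide to a carbonyl oxygen (two bonds from C5), present at all three points. A hydrogen bond that is not drawn joins another hydrogen on nitrogen of the diphenylsquaramide to a carbonyl oxygen (two bonds from C5) at all three points. The carbonyl group on the alkene lies under the diene (endo), and the other approach is not told here.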